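Look at the drawing with me, `Br/[CH:5]=[CH:6]/[O:1][CH2:7][C:2]#[CH:3]>>Br[C@H:5]([CH:3]=[C:2]=[CH2:7])[CH:6]=[O:1]`, and begin with what sits on and next to the reacting atoms. What does C5 carry? A bromine and a hydrogen, and a double bond to C6. And C6? A hydrogen and the oxygen O1. From O1 you walk on to the methylene carbon C7, and from C7 to C2, which has a triple bond to C3. What sits on C3? A hydrogen and nothing else, which makes C3 the open end of the alkyne. You now have the two ends of the chain in view: C5 with its bromine at one end and C3 with its hydrogen at the other. Neither molecule as drawn has a ring. Now read the right-hand side. C5 still has its bromine and its hydrogen, and beside them stand two carbon groups: the aldehyde group, through C6, and the allene, through C3. That makes four different groups on C5, and the product is drawn with a defined configuration at that carbon. The allene runs from C3 through C2 to the methylene end C7.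

The step drawn here, read from left to right, is a propargyl Claisen-type [3,3]-sigmatropic rearrangement to an allene.

Which bonds have to change to get from left to right? One bond forms and one breaks. C5-C3 forms, and this new carbon-carbon bond joins the two ends of the chain. O1-C7 breaks, and the oxygen is cut off from the methylene carbon. What happens to the bonds in between? C6-O1 rises to a double bond, and C5-C6 drops to a single bond. On the other side, C7-C2 rises to a double bond, and C2-C3 drops from a triple bond to a double bond. Count the atoms involved: O1, C6, C5, C3, C2 and C7. At the saddle point these reacting atoms form a ring of six atoms. Where does each group end up? The bromine stays on C5, which now stands next to the aldehyde carbon C6 and the allene carbon C3. O1 ends up as the aldehyde oxygen on C6, and C7 as the methylene end of the allene.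

A bond's progress is the share made of its change in Wiberg bond order from end to end of the path; the energies, electronic, in the gas phase, at B3LYP-D3(BJ)/def2-SVP, count from the minimum at the reactant end of the path. The barrier comes to 24.9 kcal/mol, the reaction energy to -26.8 kcal/mol. The saddle point in numbers: C5-C3 2.21 Å (bond order 0.32) and O1-C7 1.81 Å (bond order 0.51). There the two forming and breaking bonds have come 38% of their way on the mean; in its class, 206 steps computed alike, the median is 39% and eight of ten lie between 35% and 40%: this step lies inside that span. Up to a reaction energy of -23.6 kcal/mol, their median, these steps make up the more downhill half, with saddle points at a median of 38%; the other half at 40%: in this class the bonds have come less far at the saddle points of the more downhill steps; this step is of the more downhill half. Its class beside two others computed alike, in the order of their median reaction energies; each gives that median and the median of how far the bonds have come at the saddle points: an addition of a singlet carbene to an alkene (cyclopropanation), 40 steps: -47.4 kcal/mol, 34%; this step's class, 206 steps: -23.6 kcal/mol, 39%; a loss of carbon dioxide from a 1,3,4-oxadiazol-2(3H)-one to a nitrile imine, 98 steps: +38.4 kcal/mol, 69%. In this step's class the bonds have come within 4 points of the class's median in eight of ten or more of the steps: so much to allow for on a next step of the class; less far the more downhill that next step is.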